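Two bonds have to be made and none broken, and the labels for them stand in the reaction as drawn: `[F:9][C:1][F:5].CCCC(C)(C)[C:7]#[CH:3]>>CCCC(C)(C)[C:7]1=[CH:3][C:1]1([F:9])[F:5]`. The step drawn here, read from left to right, is an addition of a singlet carbene to an alkyne (a cyclopropene forms). The two new bonds are C1-C3 and C1-C7, and both start from the one carbon, C1. On the left, `[F:9][C:1][F:5]` is difluorocarbene, in which C1 carries F9 and F5 as its only two bonds. Its partner `CCCC(C)(C)[C:7]#[CH:3]` is a terminal alkyne whose triple bond joins C3 and C7. The hydrogen stands on C3, and C7 carries the carbon that bears two methyl groups and a propyl chain. The product `CCCC(C)(C)[C:7]1=[CH:3][C:1]1([F:9])[F:5]` holds every atom of both molecules, and nothing is split off. In it, C1, C3 and C7 make a three-membered ring. The bond between C3 and C7 is triple in the alkyne and double in the product. C1 has four single bonds in the product, to F9, F5, C3 and C7. The geometries are those optimised in the gas phase, and a solvent model enters by single-point energies on them; every barrier is taken from the separated molecules; barriers are told in electronic energy, at B3LYP-D3(BJ)/def2-SVP. The barrier of this step is 5.6 kcal/mol in a conductor-like polarizable continuum model of acetonitrile, 3.6 kcal/mol in the SMD (solvation model based on density) continuum model of acetonitrile; that makes a shift of -2.0 kcal/mol. In the class as counted, 105 steps, the median shift of the barrier is -1.9 kcal/mol; eight of ten lie between -2.2 kcal/mol and -1.3 kcal/mol; this step, itself counted, lies within that span. Should a further step of the class come up, take 1.9 kcal/mol off the value in the conductor-like model of acetonitrile, and the result estimates that step's barrier in the SMD model of acetonitrile, the margin being 0.6 kcal/mol, the span's greatest distance from the median; the margin speaks of the shift alone and leaves open whether either model is right. Carried out on this step, the rule gives 5.6 kcal/mol less 1.9 kcal/mol, that is 3.7 kcal/mol; the calculation in the SMD model of acetonitrile gives 3.6 kcal/mol; the gap, 0.1 kcal/mol, lies inside the margin; had nothing been taken off, 2.0 kcal/mol would lie between the two.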